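Start at the reacting atoms of `CS[C:3](=[S:5])[O:1][c:8]1ccc(C2OCCO2)cc1>>CS[C:3]([S:5][c:8]1ccc(C2OCCO2)cc1)=[O:1]`. On the left, C3 is a thiocarbonyl carbon: it has a double bond to S5, a single bond to O1 and a methylthio group as its third substituent. O1 links C3 to C8, a benzene ring carbon, and both ring positions next to C8 carry hydrogen. As drawn, from left to right, this step is a 1,3 shift of an aryl group from oxygen to sulfur in O-aryl thiono compounds.

The starting molecule, `CS[C:3](=[S:5])[O:1][c:8]1ccc(C2OCCO2)cc1`, is a dithiocarbonate with the aryl group on oxygen and a methyl group on the other sulfur. Opposite C8 on the benzene ring stands a cyclic acetal: its carbon bears one hydrogen and two oxygens, and two methylene groups bridge these oxygens to complete a five-membered ring. The product, `CS[C:3](=[O:1])[S:5][c:8]1ccc(C2OCCO2)cc1`, is also a dithiocarbonate, this time with the aryl group on sulfur: two sulfurs are bonded to the carbonyl carbon C3, one carrying the methyl group and one carrying the aryl group.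

C8-S5 forms, a new bond between the ring carbon and the atom that was the thiocarbonyl sulfur of the starting molecule. C8-O1 breaks, and C8 passes from O1 to S5. O1-C3 rises to a double bond. C3-S5 drops to a single bond. In the product O1 has C3 as its sole neighbour, and S5 has two neighbours, C3 and C8.

The energies are electronic, in the gas phase; by reaction energy is meant the difference between the reactant and the product, each at its lowest located minimum; the geometries come from B3LYP-D3(BJ)/def2-SVP and stay the same at both levels. At B3LYP-D3(BJ)/def2-SVP this step's reaction energy is -13.1 kcal/mol; at B3LYP-D3(BJ)/def2-TZVP it is -15.5 kcal/mol; that is a shift of -2.4 kcal/mol. For this class (253 counted steps), shifts run from -2.9 kcal/mol to -2.2 kcal/mol in eight cases of ten, with a median of -2.4 kcal/mol; this step is among those counted and lies inside that span. For a further step of this class, the class's rule gives that step's reaction energy at B3LYP-D3(BJ)/def2-TZVP as the one at B3LYP-D3(BJ)/def2-SVP less 2.4 kcal/mol, usually to within 0.5 kcal/mol, as far as that span reaches from the median; it is the shift's spread that the margin measures: how near either level comes to the true value is another matter. On this step -13.1 kcal/mol less 2.4 kcal/mol gives -15.5 kcal/mol, which is the value computed at B3LYP-D3(BJ)/def2-TZVP to the tenth; taken over unchanged, the value at B3LYP-D3(BJ)/def2-SVP would lie 2.4 kcal/mol from the one at B3LYP-D3(BJ)/def2-TZVP.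

How often such an estimate holds was counted on some computed cases of the class; for further cases it may hold less often.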